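Which groups sit on or next to the reacting atoms of this step, `C[C@]1(Cl)C[C@@H:7]2[C:3](=O)[O:4][C@H:9]1[CH:6]=[CH:8]2>>O=[C:3]=[O:4].C[C@]1(Cl)C[CH:7]=[CH:8][CH:6]=[CH:9]1`? As drawn, from left to right, this step is a retro-Diels-Alder loss of carbon dioxide from the bicyclic adduct of a 2-pyrone and an alkene. Start with C9, one of the two bridgeheads of the reactant: it bears one hydrogen, the ester oxygen O4 and the alkene carbon C6, and its fourth neighbour is the ring carbon that carries chlorine and a methyl group. Now look at C7, the other bridgehead. You find one hydrogen, the carbonyl carbon C3, the alkene carbon C8 and a methylene group. C3 carries the carbonyl oxygen and is bonded to O4, and these two atoms form the ester bridge between C7 and C9. Which bonds must change? C7-C3 breaks and C9-O4 breaks, which frees the bridge as carbon dioxide, and in that molecule O4-C3 rises to a double bond. And the other product? It is a cyclohexadiene: C7-C8 rises to a double bond, C6-C9 rises to a double bond, and C8-C6 drops to a single bond. All barriers rest on electronic energies from B3LYP-D3(BJ)/def2-SVP; every barrier is taken from the reactant at its lowest located minimum; a solvent model enters by single points alone, on the geometries optimised in the gas phase. The barrier of this step is 31.8 kcal/mol in the gas phase, 30.8 kcal/mol in a conductor-like polarizable continuum model of toluene, a shift of -1.0 kcal/mol with the change of medium. With 400 steps of this class counted, eight of ten shifts lie from -1.2 kcal/mol to -0.3 kcal/mol, around a median of -0.9 kcal/mol; this step belongs to those counted and lies within that span. Where a further step of this class comes in, the barrier in the conductor-like model of toluene is estimated as the one in the gas phase less 0.9 kcal/mol, in most cases within 0.6 kcal/mol, the span's greatest distance from the median; such a margin leaves the continuum model's own error aside; the margin of this class is larger than half of its median shift (0.6 kcal/mol against 0.9 kcal/mol): in eight of ten counted steps the barrier shifts the same way, by -1.2 kcal/mol at one end and -0.3 kcal/mol at the other. This step's barrier by the rule is 31.8 kcal/mol less 0.9 kcal/mol, which is 30.9 kcal/mol; computed in the conductor-like model of toluene, the barrier is 30.8 kcal/mol; the gap, 0.1 kcal/mol, lies inside the margin; with nothing taken off the gap would be 1.0 kcal/mol.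

How often such an estimate holds was counted on some computed cases of the class; for further cases it may hold less often.

B3LYP-D3(BJ)/def2-SVP puts this step's gas-phase barrier too low: on the same geometries ωB97M-V/def2-TZVP gives 39.5 kcal/mol.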